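`C[C:8](C(F)(F)F)=[CH2:2].O=[N+]([O-])c1cccc([C:3](=[O:6])[O:9][OH:4])c1>>C[C@@:8]1(C(F)(F)F)[CH2:2][O:4]1.O=[N+]([O-])c1cccc([C:3]([OH:6])=[O:9])c1`

`C[C:8](C(F)(F)F)=[CH2:2].Fc1c(F)c(F)c([C:3](=[O:6])[O:9][OH:4])c(F)c1F>>C[C@@:8]1(C(F)(F)F)[CH2:2][O:4]1.Fc1c(F)c(F)c([C:3]([OH:6])=[O:9])c(F)c1F`

As drawn, from left to right, either reaction is an epoxidation of an alkene by a peracid (the Prilezhaev reaction).

In the 3-nitrophenyl member and the pentafluorophenyl member the alkene is the same: C8 carries a methyl group and a trifluoromethyl group and is double-bonded to the methylene carbon C2. The peracid function is also the same in both: the carbonyl carbon C3 is double-bonded to O6 and single-bonded to O9, and O9 is joined to O4, which carries H4.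

The bond changes are shared as well. C2-O4 and C8-O4 form, so O4 bridges the two alkene carbons, and C2-C8 drops to a single bond. O4-O9 breaks, O4-H4 breaks, and H4-O6 forms. C3-O6 drops to a single bond, and O9-C3 rises to a double bond.

The one group that differs is the aryl ring on C3. In the 3-nitrophenyl member, a nitro group stands meta to the ring carbon bonded to C3. In the pentafluorophenyl member, fluorine stands on each of the five remaining ring carbons. The group is bonded directly to C3, whose two bonds to oxygen change order while its three neighbours stay in place. The ring carbon attached to C3 stands two bonds from O9. No atom of the ring gains or loses a bond.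

The products are one epoxide, a three-membered ring of two carbons and one oxygen, and a carboxylic acid that carries the ring of its peracid.

At 1.0 kcal/mol or less a gap counts as too close to call; every barrier below is an electronic energy at B3LYP-D3(BJ)/def2-SVP; the zero of both barriers is the separated molecules; no structure is optimised anew in the solvent model: the geometries are the gas-phase ones.

In the gas phase, the 3-nitrophenyl member has a barrier of 13.6 kcal/mol and the pentafluorophenyl member one of 12.8 kcal/mol: the two lie 0.8 kcal/mol apart, too close to call.

The 3-nitrophenyl member's barrier stands at 12.9 kcal/mol and the pentafluorophenyl member's at 11.8 kcal/mol in a conductor-like polarizable continuum model of toluene: the pentafluorophenyl member has the lower one, by 1.1 kcal/mol.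

The 3-nitrophenyl member's barrier moves by -0.7 kcal/mol from the gas phase to the conductor-like model of toluene, the pentafluorophenyl member's by -1.0 kcal/mol: the gap (the pentafluorophenyl member's barrier less the 3-nitrophenyl member's) goes from -0.8 kcal/mol to -1.1 kcal/mol and so moves by 0.3 kcal/mol.

Over 549 counted pairs, made of 402 reactions of this class, the sizes of the moves have these medians: 0.8 kcal/mol for a barrier, 0.3 kcal/mol for a gap; for eight of ten gaps the move is 0.7 kcal/mol or less; where the gap is called in the gas phase, in 388 pairs, the order holds in the conductor-like model of toluene in 357, turns in none and is too close to call in 31; this pair is among those counted.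

Where a further pair of the class comes in, the gap in the conductor-like model of toluene is usually found within 0.7 kcal/mol of the gap in the gas phase; against a gap's 0.3 kcal/mol, a barrier's own median move is 0.8 kcal/mol: twice as much or more; these numbers leave aside how near the continuum model comes to the truth.

This pair's own move of the gap, 0.3 kcal/mol, lies within the 0.7 kcal/mol of eight in ten; in the gas phase the two are too close to call; in the conductor-like model of toluene the pentafluorophenyl member has the lower barrier.

How often such an estimate holds was counted on some computed cases of the class; for further cases it may hold less often.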